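How far along its path does the saddle point of this step lie, and does the step go with its class?

Begin at the reactant end of the path, before any bond has started to change, and read the reaction as drawn: `C[C@@H]1[C@@H](C=O)[C@@:9]2(C)[N:2]=[CH:3][C@@H:4]1[N:1]=[N:7]2>>C[C@@H]1[C@@H](C=O)[C:9](C)=[N:2][CH:3]=[CH:4]1.[N:1]#[N:7]`. The step drawn here, read from left to right, is a retro-Diels-Alder loss of dinitrogen from the bicyclic adduct of an azine and an alkene.

The reactant, `C[C@@H]1[C@@H](C=O)[C@@:9]2(C)[N:2]=[CH:3][C@@H:4]1[N:1]=[N:7]2`, is a cage of eight ring atoms, five carbons and three nitrogens. C9 and C4 are its two bridgeheads, and three bridges of two atoms each run between them. Any two of the bridges make up a six-membered ring. One bridge is the pair N7 and N1, joined by a double bond, with N7 on C9 and N1 on C4. Another is the pair N2 and C3, also joined by a double bond, with N2 on C9 and C3 on C4. The remaining bridge is a pair of saturated carbons: the one on C9 bears a formyl group, and the one on C4 bears a methyl group.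

Now look at what each reacting atom carries. C9 bears a methyl group of its own, so it has no hydrogen: its four bonds go to N7, N2, the methyl carbon and the formyl-bearing ring carbon. C4 bears one hydrogen, and its other bonds go to N1, C3 and the methyl-bearing ring carbon. C3 bears one hydrogen as well.

Next, the bonds. Two bonds break, C9-N7 and N1-C4, one at each bridgehead, and these are the two bonds that tie the nitrogen pair to the cage. No bond forms between atoms that were apart in the reactant. N7-N1 rises to a triple bond, and that pair leaves as `[N:1]#[N:7]`. C9-N2 rises to a double bond, C3-N2 drops to a single bond, and C4-C3 rises to a double bond. Walk the path C9, N7, N1, C4, C3, N2 and back to C9, and you have passed every atom whose drawn bonds change.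

What stays behind is `C[C@@H]1[C@@H](C=O)[C:9](C)=[N:2][CH:3]=[CH:4]1`, a single six-membered ring with one nitrogen, N2. Along C9, N2, C3 and C4 its bonds run double, single, double. The formyl-bearing carbon stands beside C9 and the methyl-bearing carbon beside C4, and each keeps its group. The methyl group on C9 stays in place too.

A bond's progress is the share made of its change in Wiberg bond order from end to end of the path; the energies, electronic, in the gas phase, at B3LYP-D3(BJ)/def2-SVP, count from the minimum at the reactant end of the path. The barrier comes to 7.3 kcal/mol, the reaction energy to -34.1 kcal/mol. At the saddle point C9-N7 measures 1.83 Å (bond order 0.56) and N1-C4 measures 1.83 Å (bond order 0.58). There the two breaking bonds have come 39% of their way on the mean; in its class, 376 steps computed alike, the median is 39% and eight of ten lie between 36% and 42%: this step lies inside that span. Halved at the median of their reaction energies, -35.3 kcal/mol, these steps show a median of 38% at the saddle points of the more downhill half and of 39% in the other half: within a point of each other: in this class the two halves do not part; this step is of the less downhill half. From class to class: of the 167 classes computed alike, the third whose median reaction energies are the most downhill (-107.9 kcal/mol to -35.0 kcal/mol) has its classes' saddle points at a median of 26%, the middle third 39%, the third at the uphill end (-7.8 kcal/mol to +38.4 kcal/mol) 51%; this step's class, at -35.3 kcal/mol, is of the first third; for related steps textbooks know this direction, the more downhill the earlier the saddle point, as the Hammond postulate. On a next step of this step's class allow for 3 points to either side of the class's median: eight of ten or more of its steps lie within that.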